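Which bonds have to be made and broken in `C[C:8](=[CH2:7])[C-:5](C1CC1)[N+:9](C)=[CH2:4]>>C[C:8]1=[C:5](C2CC2)[N:9](C)[CH2:4][CH2:7]1`, and what barrier does the calculation give for this step?

The step drawn here, read from left to right, is a 1,5-electrocyclisation of a C-vinyl azomethine ylide.

C4-C7 forms, joining two methylene ends, and it is the one new bond the drawing demands; no bond is drawn as breaking outright. N9-C4 drops to a single bond, C8-C7 drops to a single bond, and C5-C8 rises to a double bond. In the reactant, five atoms stand in an open row from C4 through N9, C5 and C8 to C7. N9 carries the positive formal charge and a methyl group. C5 carries the negative formal charge and a cyclopropyl group, and C8 bears a methyl group. The product has no formal charges, and its new ring has five members, one of them nitrogen. In that product N9 is bonded to three carbons: C4, C5 and its methyl carbon.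

All barriers rest on electronic energies from B3LYP-D3(BJ)/def2-SVP; a solvent model enters by single points alone, on the geometries optimised in the gas phase; the zero of every barrier is the reactant at its lowest located minimum. In a conductor-like polarizable continuum model of acetonitrile this step's barrier is 7.4 kcal/mol; in the SMD (solvation model based on density) continuum model of acetonitrile it is 6.7 kcal/mol, and the shift is -0.7 kcal/mol. In the class as counted, 169 steps, the median shift of the barrier is -0.5 kcal/mol; eight of ten lie between -0.6 kcal/mol and -0.3 kcal/mol; this step belongs to those counted and lies below that span. As for a further step of this class, the barrier in the conductor-like model of acetonitrile less 0.5 kcal/mol serves as the estimate of the one in the SMD model of acetonitrile, in most cases within 0.2 kcal/mol, the span's greatest distance from the median; no error of a continuum model is in that margin, only the spread of the shift. Carried out on this step, the rule gives 7.4 kcal/mol less 0.5 kcal/mol, that is 6.9 kcal/mol, beside 6.7 kcal/mol computed in the SMD model of acetonitrile, so that 0.2 kcal/mol lies between the two, inside the margin; with nothing taken off the gap would be 0.7 kcal/mol; the margin goes by the span's longer side, so a step past the end that lies nearer the median may still be inside it.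

How often such an estimate holds was counted on some computed cases of the class; for further cases it may hold less often.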